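`COC(=O)[CH:2]=[N+:9]=[N-:4].CN(C)C(=O)[C:1]#[CH:6]`

The ring in which the bonds change holds five atoms at the saddle point of this step: C2, N9, N4, C6 and C1, in the reaction `COC(=O)[CH:2]=[N+:9]=[N-:4].CN(C)C(=O)[C:1]#[CH:6]>>COC(=O)[C@@H:2]1[N:9]=[N:4][CH:6]=[C:1]1C(=O)N(C)C`. The step drawn here, read from left to right, is a 1,3-dipolar cycloaddition of a diazo compound to an alkyne. In the diazo compound, C2 carries a hydrogen and the ester group and is joined to N9, which is joined to the terminal N4; N9 bears the formal positive charge and N4 the formal negative one. In the alkyne, C1 carries the dimethylamide group and is triple-bonded to C6, which carries a hydrogen. Reading the two sides of the arrow, C2-C1 forms and N4-C6 forms, and these two new bonds close the ring of the product. C2-N9 drops to a single bond, and C1-C6, triple on the left, is double on the right. In the product, C2 holds its hydrogen, the ester group, N9 and C1, and both formal charges are gone. The saddle point and the minima on both sides were optimised at B3LYP-D3(BJ)/def2-SVP in gas phase; each further level here is a single point on those structures. How high is the saddle point above the two molecules, how much energy does the whole step release, and how far do these numbers differ from level to level? Energies are given in electronic energy at B3LYP-D3(BJ)/def2-SVP in the gas phase and a barrier is counted from the separated molecules, unless something else is named. The climb to the saddle point comes out as an 11.1 kcal/mol barrier in electronic energy above the separated molecules at B3LYP-D3(BJ)/def2-SVP in the gas phase. For the step from end to end, the calculation finds a reaction energy of -47.8 kcal/mol in electronic energy between the separate, relaxed molecules of the two sides at B3LYP-D3(BJ)/def2-SVP in the gas phase. The two further levels differ from the geometry's level in the basis set. The first of them assigns the saddle point a 10.1 kcal/mol barrier in electronic energy above the separated molecules at B3LYP-D3(BJ)/6-31G(d)//B3LYP-D3(BJ)/def2-SVP in the gas phase. For the whole step it gives a reaction energy of -51.2 kcal/mol in electronic energy between the separate, relaxed molecules of the two sides at B3LYP-D3(BJ)/6-31G(d)//B3LYP-D3(BJ)/def2-SVP in the gas phase. From B3LYP-D3(BJ)/def2-SVP to B3LYP-D3(BJ)/6-31G(d)//B3LYP-D3(BJ)/def2-SVP the barrier, counted from the separated molecules, moves by 1.0 kcal/mol: the two values count as about the same; both barriers are in electronic energy in the gas phase. The second of them assigns the saddle point a 15.3 kcal/mol barrier in electronic energy above the separated molecules at B3LYP-D3(BJ)/def2-TZVP//B3LYP-D3(BJ)/def2-SVP in the gas phase. For the whole step this second single point yields a reaction energy of -42.1 kcal/mol in electronic energy between the separate, relaxed molecules of the two sides at B3LYP-D3(BJ)/def2-TZVP//B3LYP-D3(BJ)/def2-SVP in the gas phase. From B3LYP-D3(BJ)/def2-SVP to B3LYP-D3(BJ)/def2-TZVP//B3LYP-D3(BJ)/def2-SVP the barrier, counted from the separated molecules, rises by 4.2 kcal/mol; both barriers are in electronic energy in the gas phase.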